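How far along its path does the saddle point of the step `C[C:8](=[O:4])[C:1](c1cccnc1)=[C:5]=[O:3].C[C:7]#[CH:6]>>C[c:8]1[o:4][cH:6][c:7](C)[c:5](=[O:3])[c:1]1-c1cccnc1` lie, and how does that stand among the steps of its class?

Two bonds have to be made, O4-C6 and C5-C7, and neither has a counterpart in the reactants. No bond between the labelled atoms is cut outright; everything else that happens is a change of order. O4-C8, the carbonyl double bond of the acetyl group, drops to a single bond. C1-C5, the carbon-carbon double bond of the ketene, drops to a single bond. The triple bond C6-C7 of the alkyne becomes a double bond. C8-C1, drawn as a single bond in the ketene, rises to a double bond. C5-O3 is drawn as a double bond on both sides of the arrow.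

As drawn, from left to right, this step is a [4+2] cycloaddition of an alpha-oxoketene with an alkyne to a 4H-pyran-4-one.

The ketene brings a chain of four atoms to the reaction: O4, C8, C1 and C5. Its two ends, O4 and C5, are the atoms that take up the alkyne. C5 is bonded to C1 and O3 alone, and it carries no other group. C1 stands in the middle of the molecule and bears three things: C5, C8 and a pyridine ring, joined through the ring carbon meta to the ring nitrogen. C8 bears a methyl group as well as O4.

The alkyne is propyne, and its two carbons differ. C6 is the terminal carbon and bears a hydrogen; C7 bears a methyl group. O4 binds the hydrogen-bearing end, and C5 binds the methyl-bearing end.

The product is a six-membered ring that runs O4, C8, C1, C5, C7, C6 and back to O4. Going round it, O4 carries nothing, C8 a methyl group, C1 the pyridine ring, C5 the exocyclic oxygen O3, C7 a methyl group and C6 a hydrogen. C5 therefore has a substituted ring carbon on each side: C1 with the pyridine ring and C7 with the methyl group. O4 has C8 with its methyl group on one side and C6 with its hydrogen on the other.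

Energies are electronic, at B3LYP-D3(BJ)/def2-SVP in the gas phase, counted from the complex of the two partners; how far a bond has come means the share made of its change in Wiberg bond order between the path's two ends. The step has a barrier of 22.7 kcal/mol and a reaction energy of -60.4 kcal/mol. At the saddle point O4-C6 measures 2.19 Å (bond order 0.19) and C5-C7 measures 2.06 Å (bond order 0.35). There the two forming bonds have come 25% of their way on the mean; in its class, 102 steps computed alike, the median is 24% and eight of ten lie between 15% and 27%: this step lies inside that span. Up to a reaction energy of -58.8 kcal/mol, their median, these steps make up the more downhill half, with saddle points at a median of 21%; the other half at 26%: in this class the bonds have come less far at the saddle points of the more downhill steps; this step is of the more downhill half. Beside two other classes computed alike, from the most downhill on, each with its median reaction energy and the median of how far the bonds have come at its saddle points: this step's class, 102 steps: -58.8 kcal/mol, 24%; a Wolff rearrangement, 96 steps: -23.2 kcal/mol, 40%; a 1,3-dipolar cycloaddition of nitrous oxide to an alkene, 75 steps: +0.9 kcal/mol, 42%. In 0 of every 100 steps of this step's class the bond that stands in O4-C6's place is further along at the saddle point than the one in C5-C7's, in 81 the other way round; in 19 the two are level or no call can be made; in this step C5-C7 is the further along. On a next step of this step's class allow for 9 points to either side of the class's median: eight of ten or more of its steps lie within that; less far the more downhill that next step is. At the more reliable ωB97M-V/def2-TZVP the median reaction energy for the Wolff rearrangement would be about -33 kcal/mol in place of -23.2 kcal/mol. At ωB97M-V/def2-TZVP the median reaction energy for the 1,3-dipolar cycloaddition of nitrous oxide to an alkene would be about -5 kcal/mol in place of +0.9 kcal/mol, so over half of the steps counted for it are downhill, not uphill.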